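What happens, bond by bond, in the step `CC(C)[C:7](=O)[O:2]/[C:4](C)=[CH:1]\[C:8](C)=[N:5]\C>>CC(C)[C:7](=O)[N:5](C)/[C:8](C)=[CH:1]\[C:4](C)=[O:2]`, and how high is its barrier?

The bonds to be made and broken can be read from the two structures: N5-C7 forms and O2-C7 breaks. In the reactant `C/[N:5]=[C:8](C)/[CH:1]=[C:4](/C)[O:2][C:7](=O)C(C)C`, C7 is the carbonyl carbon of an isobutyryl group, attached to O2 as an ester. O2 stands on C4, which carries a methyl group and is doubly bonded to C1. C1 bears one hydrogen and is joined by a single bond to C8. C8 carries a methyl group and is doubly bonded to N5, and N5 has a methyl group of its own. In the product `C[C:4](=[O:2])/[CH:1]=[C:8](/C)[N:5](C)[C:7](=O)C(C)C`, the isobutyryl group stands on N5, which is now an amide nitrogen with three carbon neighbours: C7, C8 and its methyl carbon. O2 is a ketone oxygen on C4. The acyl group thus moves from one end of the five-atom chain O2, C4, C1, C8, N5 to the other.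

The chain has to change its bonds as well. C4-O2 rises to a double bond and C8-C1 rises to a double bond, while C1-C4 drops to a single bond and N5-C8 drops to a single bond. Of the six bonds that change, one forms, one breaks and four change order. No atom is gained or lost, so reactant and product are isomers, and neither bears a formal charge. In the reactant, O2 and C8 stand on the same side of the double bond between C4 and C1. In the product, N5 and C4 stand on the same side of the double bond between C8 and C1. What remains is the height of the barrier between these two structures.

Energies are electronic, at B3LYP-D3(BJ)/def2-SVP; the barrier is counted from the minimum at the reactant end of the path; each number in a solvent rests on single points at the gas-phase geometries and is set against the gas phase; 0.5 kcal/mol or less counts as about the same. In the calculation the passage from ester to amide has a barrier of 5.3 kcal/mol in the gas phase. In the conductor-like model acetonitrile lowers the barrier by 2.2 kcal/mol and toluene lowers it by 1.1 kcal/mol. In SMD acetonitrile lowers the barrier by 2.0 kcal/mol and toluene lowers it by 0.9 kcal/mol. C7 keeps its isopropyl group and its doubly bonded oxygen from reactant to product. For each solvent the two continuum models, the conductor-like one and SMD, give barriers within 0.5 kcal/mol of each other. By charge is meant the IAO charge. The labelled atoms are, as drawn, the carbonyl carbon C7, the ester oxygen O2, the chain carbons C4, C1 and C8, and the imine nitrogen N5, and the bonds that change at them are N5-C7, O2-C7, C8-C1, C4-O2, N5-C8 and C1-C4. At the transition state the labelled atoms bear about as much charge, signs aside, as at the reactant end of the path. In every 100 steps computed alike whose labelled atoms bear about as much charge, signs aside, at the transition state, acetonitrile in the conductor-like model lowers the barrier in 48, raises it in 17 and leaves it about the same in 35: this step belongs to the 48 with the lower barrier; in SMD acetonitrile lowers this step's barrier.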